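I start with what the drawing shows. The diene is `[CH2:9]=[CH:6]/[CH:1]=[CH:8]/OC(C)=O`. Its four reacting carbons run C8, C1, C6, C9. C8 carries the acetoxy group through oxygen. C9 is a plain methylene end. The other molecule is `[CH2:2]=[CH:3]C(N)=O`. Its C3 carries the primary amide group, and C2 is the methylene end.

Now the bonds. C9-C2 forms. C8-C3 forms. That puts the two substituted carbons side by side in `CC(=O)O[C@H:8]1[CH:1]=[CH:6][CH2:9][CH2:2][C@H:3]1C(N)=O`, on neighbouring ring carbons. C9-C6 drops to a single bond. C1-C8 drops to a single bond. C2-C3 drops to a single bond. C6-C1 rises to a double bond. The product is a cyclohexene as drawn.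

At the saddle point the reacting atoms form a ring of six, the arrangement is endo, and the diene is s-cis. The saddle point and the minima on both sides were optimised at B3LYP-D3(BJ)/def2-SVP. Every other level is a single point on those structures.

My questions are these. How high is the barrier at the geometry's own level? By how much does the number differ once I go to another level? What does the dispersion term do?

I need a convention before any energy: energies are given in electronic energy at B3LYP-D3(BJ)/def2-SVP in the gas phase, unless something else is named, and a barrier is counted from the separated molecules.

I take the shifts before the barriers, one level after another. I begin with the dispersion term itself: at B3LYP-D3(BJ)/def2-SVP, in electronic energy, the D3(BJ) dispersion term lowers the barrier, counted from the separated molecules, by 11.8 kcal/mol. Next comes the level with the other small basis set and no dispersion term: set against B3LYP-D3(BJ)/def2-SVP, B3LYP/6-31G(d)//B3LYP-D3(BJ)/def2-SVP raises the barrier, counted from the separated molecules, by 11.8 kcal/mol, both in electronic energy in the gas phase. Then I keep the dispersion term and go to the triple-zeta basis set: set against B3LYP-D3(BJ)/def2-SVP, B3LYP-D3(BJ)/def2-TZVP//B3LYP-D3(BJ)/def2-SVP raises the barrier, counted from the separated molecules, by 5.1 kcal/mol, both in electronic energy in the gas phase. The remaining level comes now: set against B3LYP-D3(BJ)/def2-SVP, ωB97X-D/def2-TZVP//B3LYP-D3(BJ)/def2-SVP raises the barrier, counted from the separated molecules, by 8.6 kcal/mol, both in electronic energy in the gas phase.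

Now the barriers themselves: keeping the structures of the saddle point and of the minima on both sides as B3LYP-D3(BJ)/def2-SVP gave them, the barrier in electronic energy above the separated molecules in the gas phase is 6.4 kcal/mol at B3LYP-D3(BJ)/def2-SVP, 18.2 kcal/mol at B3LYP/6-31G(d), 18.2 kcal/mol at B3LYP/def2-SVP, 11.4 kcal/mol at B3LYP-D3(BJ)/def2-TZVP and 15.0 kcal/mol at ωB97X-D/def2-TZVP.

Reaction energies get their own pass. At the geometry's own level the calculation has a reaction energy in electronic energy between the separate, relaxed molecules of the two sides at B3LYP-D3(BJ)/def2-SVP in the gas phase that comes to -46.5 kcal/mol. The single point that follows yields a reaction energy in electronic energy between the separate, relaxed molecules of the two sides at B3LYP/6-31G(d)//B3LYP-D3(BJ)/def2-SVP in the gas phase that comes to -36.1 kcal/mol. Beside it stands a reaction energy in electronic energy between the separate, relaxed molecules of the two sides at B3LYP/def2-SVP//B3LYP-D3(BJ)/def2-SVP in the gas phase that comes to -36.1 kcal/mol. With the triple-zeta basis set I get a reaction energy in electronic energy between the separate, relaxed molecules of the two sides at B3LYP-D3(BJ)/def2-TZVP//B3LYP-D3(BJ)/def2-SVP in the gas phase that comes to -37.5 kcal/mol. The remaining level returns a reaction energy in electronic energy between the separate, relaxed molecules of the two sides at ωB97X-D/def2-TZVP//B3LYP-D3(BJ)/def2-SVP in the gas phase that comes to -45.3 kcal/mol.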